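What do two kinds of calculation on one set of geometries give for the barrier of the step `[H]/N=[CH:5]/[CH3:4].NN(N)[N:7]=[CH2:3]>>N=[C:5]=[CH2:4].NN(N)[NH:7][CH3:3]`, where does the difference between them stand within the class of this step, and what does it allow for a next step?

H4-C3 and H5-N7 must form, and C4-H4 and C5-H5 must break. A carbon-hydrogen bond forms, a hydrogen-nitrogen bond forms, two carbon-hydrogen bonds break, a carbon-carbon single bond becomes a double bond and a carbon-nitrogen double bond becomes a single bond: this step and the other members of its class, steps that start from two molecules, taken from a public data set and computed anew, share this pattern of bonds. Membership goes by the changing bonds and by which of them share an atom, not by what else the molecules bear; the largest member has 9 non-hydrogen atoms.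

The imine `[H]/N=[CH:5]/[CH3:4]` has two carbons: C5 carries H5 and the imine nitrogen, which bears one hydrogen, and C4 is a methyl carbon that carries H4 and two further hydrogens. Its partner `[CH2:3]=[N:7]N(N)N` has a methylene end, C3, double-bonded to N7, and N7 has a single bond to a further nitrogen that carries two amino groups. Both named hydrogens pass from the imine to its partner: H5 from C5 to N7, and H4 from C4 to C3. At the saddle point the reacting atoms form a ring of six atoms: C3, N7, H5, C5, C4 and H4. C4-C5 rises to a double bond and C3-N7 drops to a single bond. In the product `[CH2:4]=[C:5]=N`, C5 is doubly bonded to both C4 and the nitrogen. In the other product `[CH3:3][NH:7]N(N)N`, C3 is a methyl carbon bearing the former H4, and N7 is an amine nitrogen bearing the former H5.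

Both barriers are electronic energies in the gas phase, counted from the separated molecules, on geometries from B3LYP-D3(BJ)/def2-SVP. The barrier of this step: 66.4 kcal/mol at M06-2X/def2-TZVP; 67.3 kcal/mol at ωB97M-V/def2-TZVP; the move, +0.9 kcal/mol. Over 54 steps of the class, computed alike, that change has a median of +1.1 kcal/mol; its middle eight tenths run from +0.3 kcal/mol to +1.8 kcal/mol: this step lies inside that span. The barrier at ωB97M-V/def2-TZVP of a next step computed alike is estimated by its barrier at M06-2X/def2-TZVP with the class's median added, give or take 0.8 kcal/mol: of the steps counted, eight of ten or more bear that out. Taken as it is, this step's barrier at M06-2X/def2-TZVP misses the one at ωB97M-V/def2-TZVP by 0.9 kcal/mol; the class's median added gives a sum of 67.5 kcal/mol, 0.2 kcal/mol away: within the allowance. The 54 steps counted include this step.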